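`C[C@@H:2]1[C:8](=O)[CH:5]=[C:9]1c1ccccc1F>>C/[CH:2]=[C:9](\c1ccccc1F)[CH:5]=[C:8]=O` is the 2-fluorophenyl member and `C[C@@H:2]1[C:8](=O)[CH:5]=[C:9]1c1cccnc1>>C/[CH:2]=[C:9](\c1cccnc1)[CH:5]=[C:8]=O` the 3-pyridyl member. One class holds both reactions shown: taken from left to right as drawn, either one is an electrocyclic ring opening of a cyclobutenone to a vinylketene.

Same in both members: the left-hand side is a four-membered ring of C2, C8, C5 and C9, with a carbonyl group at C8, a methyl group on C2, and a double bond between C5 and C9. The right-hand side is an open chain that runs from the methyl group through C2, C9 and C5 to C8, and ends in the oxygen on C8. C8-C2 breaks, and the ring is gone. C9-C2 rises to a double bond. C8-C5 rises to a double bond, so C8 carries two double bonds on the right, one to C5 and one to its oxygen. C5-C9 drops to a single bond. The one group that differs is the aromatic ring on C9. In the 2-fluorophenyl member it is a benzene ring with fluorine on a carbon next to the attachment carbon. In the 3-pyridyl member it is a pyridine ring, with one carbon between the attachment carbon and the nitrogen. On each side the group sits directly on C9, an atom whose bonds change; the fluorine and the ring nitrogen lie further off.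

The four numbers rest on the structures optimised at B3LYP-D3(BJ)/def2-SVP; right-hand side less left-hand side, taken between the reactant and the product, each at its lowest located minimum: that is either member's reaction energy; neither the kind of energy nor the medium changes: each number is an electronic reaction energy in the gas phase; reaction energies are ranked with their signs, the more negative being the lower, and not ranked at 1.0 kcal/mol or less apart. The 2-fluorophenyl member's reaction energy at B3LYP-D3(BJ)/def2-SVP amounts to 1.6 kcal/mol, the 3-pyridyl member's to 0.2 kcal/mol; the difference comes to 1.4 kcal/mol, and the lower value belongs to the 3-pyridyl member. At ωB97M-V/def2-TZVP the reaction energy of the 2-fluorophenyl member is 2.6 kcal/mol and that of the 3-pyridyl member 1.5 kcal/mol; the difference comes to 1.1 kcal/mol, and the lower value belongs to the 3-pyridyl member. The 3-pyridyl member's reaction energy less the 2-fluorophenyl member's equals the energy of an exchange on paper, in which the 3-pyridyl member's reaction runs forwards and the 2-fluorophenyl member's backwards. On going from B3LYP-D3(BJ)/def2-SVP to ωB97M-V/def2-TZVP the reaction energy of the 2-fluorophenyl member shifts by +1.0 kcal/mol, the one of the 3-pyridyl member by +1.3 kcal/mol; the difference between the two changes by 0.3 kcal/mol, from -1.4 kcal/mol to -1.1 kcal/mol. The count for this class covers 350 pairs built from 307 reactions: this change of level shifts a reaction energy by 2.2 kcal/mol and the difference within a pair by 0.8 kcal/mol, median sizes; in eight pairs out of ten the difference changes by at most 1.4 kcal/mol; of 259 pairs with a lower member at B3LYP-D3(BJ)/def2-SVP, that member is still the lower at ωB97M-V/def2-TZVP in 214, the other one in none, and the call is too close in 45; this pair is part of that count. Given a further pair from this class, no correction is applied: the difference at B3LYP-D3(BJ)/def2-SVP is taken over at ωB97M-V/def2-TZVP, and eight times out of ten that misses by 1.4 kcal/mol or less; the ranking is kept in 214 of 259 ranked pairs; one reaction energy alone shifts by 2.2 kcal/mol in the median, at least double the 0.8 kcal/mol of a difference; whether either level is right in itself, these counts do not say. The rule, applied to this pair, misses by 0.3 kcal/mol, within the 1.4 kcal/mol allowed; the ranking is the same both times: the 3-pyridyl member lies lower at B3LYP-D3(BJ)/def2-SVP and at ωB97M-V/def2-TZVP.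

How often such an estimate holds was counted on some computed cases of the class; for further cases it may hold less often.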